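I begin with the drawings. The hydrazinyl member is `O[CH:3]=[CH2:2].NN[CH:1]=O>>NN[C:1](=O)[CH2:2][CH2:3]O`. The carbamimidoyl member is `O[CH:3]=[CH2:2].[H]/N=C(/N)[CH:1]=O>>[H]/N=C(/N)[C:1](=O)[CH2:2][CH2:3]O`. The enol `[CH2:2]=[CH:3]O` is the same in both. Its terminal carbon is C2, and its inner carbon C3 bears the hydroxyl group. The other reactant is a formyl compound: C1 is the carbonyl carbon and H1 is its hydrogen.

What must happen? C2-C1 forms. C3-H1 forms. C1-H1 breaks. C3-C2 drops to a single bond. The reacting atoms C1, C2, C3 and H1 form a ring of four atoms at the transition state.

Now the one change. It sits on C1 itself, an atom that gains one bond and gives up another. In `NN[CH:1]=O` the group on C1 is attached through nitrogen, and that nitrogen bears an amino group. In `[H]/N=C(/N)[CH:1]=O` the group on C1 is attached through a carbon, which has a double bond to one nitrogen and a single bond to an amino group.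

Before any number I note what the structures suggested to a blind forecaster. The forecaster reasoned that the barrier would depend on how readily C1 accepts the enol carbon and how loosely it holds H1. It thought that the nitrogen lone pair of the hydrazinyl member would be delocalised into the carbonyl group, and that C1 would then be a reluctant acceptor with a stiffened C1-H1 bond. The forecaster argued that the transition state would have to disrupt this delocalisation at an energetic price. For the carbamimidoyl member it pictured the carbon-nitrogen double bond as drawing electrons from C1, and it expected charge building at C1 to spread onto the imine nitrogen. The forecaster expected the carbamimidoyl member to have the lower barrier.

I need a convention for energies: barriers are counted from the separate reactants, each as the data set optimised it on its own; unless something else is named they are given in electronic energy, in the gas phase, at B3LYP-D3/TZVP. The energies are the RGD1 data set's own, at B3LYP-D3/TZVP; the set assigned each saddle point to its reaction with a trained classifier and reports no path followed from any of them at a DFT level; bond orders and charges are ours, at B3LYP-D3(BJ)/def2-SVP on the data set's geometries.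

On the ranking of the two members, the blind forecast that the carbamimidoyl member would have the lower barrier holds: the barrier in electronic energy at B3LYP-D3/TZVP in the gas phase (above the separate reactants, each as the data set optimised it on its own) for the hydrazinyl member, 64.2 kcal/mol, is higher than that for the carbamimidoyl member, 45.6 kcal/mol. I commit to the difference: the barrier in electronic energy at B3LYP-D3/TZVP in the gas phase (above the separate reactants, each as the data set optimised it on its own) of the hydrazinyl member lies 18.6 kcal/mol above that of the carbamimidoyl member. The blind forecast of 8.0 kcal/mol for the gap by which the carbamimidoyl member would lie below the other, both barriers taken in electronic energy at B3LYP-D3/TZVP in the gas phase (above the separate reactants, each as the data set optimised it on its own), came out 10.6 kcal/mol too small.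

Next I ask where the step ends. The calculation finds that the reaction energy in electronic energy at B3LYP-D3/TZVP in the gas phase (between the molecules of the two sides, each as the data set optimised it on its own) for the carbamimidoyl member, -27.4 kcal/mol, and that for the hydrazinyl member, -27.0 kcal/mol, are about the same.

Now the saddle points. A word on terms: by bond order is meant the Wiberg bond order in the IAO basis, at B3LYP-D3(BJ)/def2-SVP on the data set's geometries. The group stands on C1. I ask about the new carbon-carbon bond at C1, set against each bond to H1. For one member, at the transition state of the hydrazinyl member, C2-C1 is further along than C1-H1, and at the transition state of the hydrazinyl member, C3-H1 is less advanced than C2-C1. For the other, at the transition state of the carbamimidoyl member, C1-H1 is less advanced than C2-C1, and at the transition state of the carbamimidoyl member, C2-C1 is further along than C3-H1. As to position, the transition state is central in both members. I set the two geometries side by side: the two members are about the same in the C3-H1 distance, the C2-C1 distance, the C1-H1 distance, the share of its change in bond order that C3-H1 has made, the share of its change in bond order that C2-C1 has made and the share of its change in bond order that C1-H1 has made, all at the transition state.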